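`C[C:8]([CH:7]=[CH2:3])=[CH2:6].N#CCOC(=O)[CH:9]=[CH2:2]>>C[C:8]1=[CH:7][CH2:3][CH2:2][C@@H:9](C(=O)OCC#N)[CH2:6]1`

`Br[C:8]([CH:7]=[CH2:3])=[CH2:6].N#CCOC(=O)[CH:9]=[CH2:2]>>N#CCOC(=O)[C@H:9]1[CH2:6][C:8](Br)=[CH:7][CH2:3][CH2:2]1`

As drawn, from left to right, either reaction is a Diels-Alder reaction.

One swap separates the two drawings: C8 carries a methyl group in the methyl member and a bromine atom in the bromo member. Everything else in the starting materials is drawn identically. The diene in each is a four-carbon chain with its double bonds at C3-C7 and C8-C6, joined through C7-C8; in the methyl member this molecule is isoprene. The partner in both is cyanomethyl acrylate: a double bond at C2-C9, with C9 holding the ester group, and the ester oxygen carrying the cyanomethyl group. In both members two bonds form, C3-C2 and C6-C9, and no atom loses its link to a neighbour. C3-C7 drops to a single bond, C8-C6 drops to a single bond, C2-C9 drops to a single bond, and C7-C8 rises to a double bond. C8 takes part in neither new bond: the changed group sits on the atom next to C6, one end of the new bond C6-C9. Each product is a six-membered ring running C8, C7, C3, C2, C9, C6, with its double bond at C7-C8. The ester group stays on C9 and the changed group on C8, with the methylene C6 between them.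

A gap is called only where it is larger than 1.0 kcal/mol; each structure is optimised at B3LYP-D3(BJ)/def2-SVP, and the harmonic frequencies are computed on it at the same level; all barriers here come from one level, B3LYP-D3(BJ)/def2-SVP, in the gas phase; the two barriers have the same kind of zero: the separated molecules; for the free energies every molecule counts as an ideal gas at 1 atm and 298.15 K; at the saddle point the two molecules move as one: of two molecules' translation and rotation only one molecule's is left, and the free energy counts that loss where the electronic energy does not.

In electronic energy, the methyl member has a barrier of 6.5 kcal/mol and the bromo member one of 8.2 kcal/mol; the gap is 1.7 kcal/mol, and the lower barrier is the methyl member's.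

In free energy the calculation gives 21.9 kcal/mol for the methyl member and 23.6 kcal/mol for the bromo member: the two lie 1.7 kcal/mol apart, and the methyl member has the lower barrier.

From electronic energy to free energy the methyl member's barrier moves by +15.4 kcal/mol and the bromo member's by +15.4 kcal/mol; the gap, the bromo member's barrier less the methyl member's, stays at +1.7 kcal/mol: unchanged to the tenth.

For the 3,505 pairs counted in this class, which 3,749 reactions make up, the same change of the kind of energy moves a barrier by 15.0 kcal/mol in the median and a pair's gap by 0.3 kcal/mol, sizes without sign; eight of ten gaps move by 0.7 kcal/mol or less; the order that is called in electronic energy, in 2,051 pairs, stands in free energy in 1,832, is turned round in 1 and is too close to call in 218; this pair is one of those counted.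

With a further pair of the class in view, the gap in free energy is usually found within 0.7 kcal/mol of the gap in electronic energy; a single barrier is another matter: its median move, 15.0 kcal/mol, is at least twice the gap's, 0.3 kcal/mol; how true the harmonic treatment is lies outside these numbers.

With 0.0 kcal/mol, the move of this pair's gap lies within the allowance of 0.7 kcal/mol; the order of the two holds, with the methyl member the lower in electronic energy as in free energy.

How often such an estimate holds was counted on some computed cases of the class; for further cases it may hold less often.

Outside that comparison, on the same geometries, the more reliable ωB97M-V/def2-TZVP gives electronic barriers of 14.6 kcal/mol for the methyl member and 15.9 kcal/mol for the bromo member.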